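Which bonds form and break in this step? Here it is: `[RhH2+:1]<-1<-2(<-[CH2:5]=[CH:6]1[C@@](CCCCN)(N)C(O)=[O:4])(<-[P:3](c1ccccc1[P:8]2(C)C)(C)C)<-[OH:7]C>>[RhH+:1]<-1(<-[OH:7]C)(<-[P:3](c2c([P:8]1(C)C)cccc2)(C)C)[C@H:6]([C@@](N)(C(=[O:4])O)CCCCN)[CH3:5]` C5-H1 forms, and Rh1-H1 and Rh1-C5 pass into an agostic contact. What happens here is an insertion of an alkene into one rhodium-hydrogen bond of a cationic dihydride. Arrows mark atoms through which ligands lend electrons to the metal, and neighbouring carbons with arrows are held side-on as one unit. Both energies and geometries come from a neural network potential named OrbMol v2. The ligands of Rh1 at the start include bis(dimethylphosphino)benzene and methanol. Beside them on Rh1 sit H1, another hydride and the alkene C5-C6, held side-on; C6 carries a quaternary carbon bearing an amine, a carboxylic acid and an aminobutyl chain. The system carries a single positive charge, with no counterion. At the start the alkene is already lined up with the bond from Rh1 to H1.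

A forecaster was given a note on the starting form, the drawing and the kind of step, and no number. It reasoned that the phosphorus donors P3 and P8 gripped the metal tightly and kept it electron-rich despite the charge, which made H1 hydridic and ready to migrate. With the alkene already in line, little reorganisation seemed needed, and the unhindered end carbon C5 could take H1 through a compact saddle point while Rh1 slid onto C6. The forecaster saw the cost in the bulky quaternary carbon beside C6, pushed toward the methyl groups on phosphorus and the bound methanol, yet still judged an early hydride transfer to be easy. For the overall energy, it weighed a new carbon-hydrogen bond and a metal-carbon bond against the lost metal-hydride bond and alkene pi bond, and came down on the downhill side. It set an open site and a crowded secondary alkyl against that gain, with an agostic contact from the new methyl group or a nearby contact from O4 winning part of it back, and settled on moderate exothermicity. It pictured a fairly early saddle point with real stretching of Rh1-H1.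

OrbMol v2 approximates ωB97M-V/def2-TZVPD; a small network trained at that level on like steps corrected its electronic energies. Zero-point energy is not part of the electronic energies, while a hydrogen moves in this step. Barriers start from the starting form, in gas-phase electronic energy. The forward climb is a 2.7 kcal/mol barrier. The barrier is that of one starting conformer. For the barrier the forecast came to 6.0 kcal/mol, 3.3 kcal/mol too high. The step ends 3.1 kcal/mol below its start. For end minus start the forecast was -9.0 kcal/mol, 5.9 kcal/mol too low. The end form faces a return barrier of 5.8 kcal/mol. One barrier of the step, forward or back, is near the error of the method. Forms with the ligands rearranged were not computed.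

Now follow the atoms. Rh1-H1 runs from 1.58 Å before the step to 1.62 Å at the saddle and to 1.85 Å after the step. On Rh1-H1 at the transition state the forecaster said 1.68 Å, which is 0.06 Å too long. After the step C5-H1 is 1.18 Å. The saddle-point length of C5-H1 is left out, as the method fixes it less well. Rh1-C5 is 2.27 Å before the step, 2.25 Å at the transition state and 2.33 Å after the step. Though it is not drawn, at the end H1 and C5 are still held by Rh1, an agostic contact. C6-C5 goes from 1.38 Å through 1.42 Å in the transition structure to 1.50 Å. At the transition state Rh1-C6 is 2.18 Å, after the step 2.08 Å. Rh1-P8 runs from 2.37 Å through 2.32 Å at the saddle point to 2.23 Å. Rh1-P3 is 2.29 Å at the transition state, against 2.24 Å before the step and 2.33 Å after the step. H7 is the hydrogen on the methanol oxygen, and O4 is the carbonyl oxygen of the acid. The distance H7···O4 runs from 1.7 Å before the step to 1.7 Å at the saddle point and to 1.6 Å after the step.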